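`F[C:9]([CH:4]=[CH2:6])=[CH2:7].O=[N+]([O-])[CH:1]=[CH2:8]`

Question: what does replacing fluorine by a methyl group on C9 of the diene do to the barrier of its endo cycloaddition with nitroethylene, and what differs at the two transition states?

Start from the structures as drawn. The fluoro member is `F[C:9]([CH:4]=[CH2:6])=[CH2:7].O=[N+]([O-])[CH:1]=[CH2:8]>>O=[N+]([O-])[C@@H:1]1[CH2:7][C:9](F)=[CH:4][CH2:6][CH2:8]1`, and the methyl member is `C[C:9]([CH:4]=[CH2:6])=[CH2:7].O=[N+]([O-])[CH:1]=[CH2:8]>>C[C:9]1=[CH:4][CH2:6][CH2:8][C@@H:1]([N+](=O)[O-])[CH2:7]1`. In each case the diene chain runs C6, C4, C9, C7, and the other molecule offers C8 and C1, with the nitro group on C1. C6-C8 forms and C7-C1 forms, which closes a ring of six carbon atoms. The varied group sits on C9. C9 itself takes on no new bond to the partner, but it is directly joined to C7, one of the two diene ends that do. Nothing else is changed between the two reactions.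

From the structures alone, the forecaster reasoned that the group on C9 would act by tuning how much electron density the diene can offer to the nitro-bearing alkene. It thought that a methyl group should act as a net donor and should push density toward C7. Fluorine, in the forecaster's view, would give a little through its lone pair, but its inductive pull should outweigh that gift. The forecaster expected neither group to get in the way of the forming bonds. The forecaster therefore expected the methyl member to have the lower barrier, by a moderate margin.

For the energies, the level is ωB97M-V/def2-TZVP//B3LYP-D3(BJ)/def2-SVP in the gas phase and the energies are given in electronic energy, unless something else is named; a barrier is counted from the separated molecules. As to which member: the blind forecast that the methyl member would have the lower barrier holds: the barrier in electronic energy above the separated molecules at ωB97M-V/def2-TZVP//B3LYP-D3(BJ)/def2-SVP in the gas phase for the methyl member, 15.1 kcal/mol, is lower than that for the fluoro member, 17.5 kcal/mol. Set side by side, the barrier in electronic energy above the separated molecules at ωB97M-V/def2-TZVP//B3LYP-D3(BJ)/def2-SVP in the gas phase of the fluoro member lies 2.4 kcal/mol above that of the methyl member. On the size of that difference, the blind forecast of 1.5 kcal/mol for the gap by which the methyl member would lie below the other, both barriers taken in electronic energy above the separated molecules at ωB97M-V/def2-TZVP//B3LYP-D3(BJ)/def2-SVP in the gas phase, came out 0.9 kcal/mol too small, which counts as a hit.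

Now the two transition states, each with the reacting atoms in a ring of six atoms. For what comes next, by bond order is meant the Wiberg bond order in the IAO basis, by charge the IAO charge, at B3LYP-D3(BJ)/def2-SVP. In the optimised structures, C6-C8 at the transition state of the fluoro member, 2.13 Å, is shorter than C7-C1, 2.41 Å. Likewise, C6-C8 at the transition state of the methyl member, 2.12 Å, is shorter than C7-C1, 2.44 Å, and at the transition state of the methyl member, C7-C1 is less advanced than C6-C8. Along the path, the transition state is early in both members. Across the pair, the two members are about the same in the C6-C8 distance, the C7-C1 distance, the charge on C6, the charge on C8 and the charge on C1, all at the transition state. The atom left to look at is C7, the neighbour of the varied position: the charge on C7 at the transition state of the fluoro member, -0.30 e, is more negative than that at the transition state of the methyl member, -0.25 e. At the end of the step, the reaction energy in electronic energy between the separate, relaxed molecules of the two sides at ωB97M-V/def2-TZVP//B3LYP-D3(BJ)/def2-SVP in the gas phase for the methyl member, -51.3 kcal/mol, is lower than that for the fluoro member, -50.2 kcal/mol.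

Which charge on C7 goes with the lower barrier in this pair?

In this pair the lower barrier in electronic energy above the separated molecules at ωB97M-V/def2-TZVP//B3LYP-D3(BJ)/def2-SVP in the gas phase goes with the less negative charge on C7 at the transition state.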